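Two ring systems make up compound P, `N#Cc1c[cH:8][c:1](-[n:4]2[c:3]3[cH:2]cncc3n[c:5]2[S:7]C2(C(=O)O)CCC2)[c:6]2[cH:10]cccc12`: a naphthalene and an imidazole fused to a pyridine, joined by the single bond N4-C1. The naphthalene carries a cyano group on the ring that holds C1, at the carbon opposite C1. C5 of the imidazole ring carries S7, which leads to a cyclobutane ring whose attachment carbon also bears a carboxylic acid. Compound Q, `Cc1cc[cH:16][c:19](-[c:17]2[n:15]n3[c:11]([c:22]2-[c:13]2[c:18]4[cH:21]c(OC(F)(F)F)ccc4nc[cH:20]2)[CH2:12]CC3)n1`, likewise joins two ring systems, through the single bond C22-C13: a pyrazole fused to a saturated five-membered ring, and a quinoline. The pyrazole holds C22, C17 and C11, and its nitrogen bonded to C11 is shared with the saturated ring. The quinoline is attached at C13, on its nitrogen-bearing ring, and carries a trifluoromethoxy group on its benzene ring. C19 belongs to a pyridine ring with a methyl group on the carbon at the far side of the ring nitrogen. Behind both energies and geometries stands OrbMol v2, which is a neural network potential. In each drawing a fused five-membered aromatic ring meets the six-membered ring of a fused aromatic pair. The axis of compound P runs from a ring nitrogen to a ring carbon, and that of compound Q from a ring carbon to a ring carbon. The five-membered ring of compound P shares an edge with an aromatic pyridine, whereas that of compound Q shares an edge with a saturated ring. The step, each time, is a turn around the bond that joins two aromatic rings, through the plane. Next to the axis of compound P, C3 belongs to a fused ring, C5 bears a sulfur substituent, C8 bears a hydrogen and C6 belongs to a fused ring. Around C22-C13 of compound Q, C11 belongs to a fused ring, C17 bears an aryl ring, C20 bears a hydrogen and C18 belongs to a fused ring. The account of the motion begins with the first drawing. Going through the plane brings C5 of compound P past C8 and C3 past C6. The angle between the two ring planes of compound P goes from about 75° at the start to 18° at the transition state and to about 70° at the end. At the saddle point the dihedral angle C5-N4-C1-C6 of compound P comes to 164°. Where C5 of compound P passes C8, S7···H8 closes to 2.33 Å in the transition structure. On the edge where C3 of compound P faces C6, the closest contact at the transition state is H2···H10 at 1.78 Å. The angle C3-N4-C1 of compound P goes from 127° at the start to 135° at the transition state and to 126° at the end. N4-C1 of compound P moves from 1.42 Å through 1.43 Å in the transition structure to 1.42 Å. The zero is the starting form, with gas-phase electronic energy. The rotation demands a climb of 29.4 kcal/mol to the saddle point for compound P. A single starting conformer stands behind each barrier. The end minus the start of compound P comes to 0.7 kcal/mol, and the two count as level. In the flat form of compound Q C17 lines up with C20, and C11 with C18. The angle between the two ring planes of compound Q reads 6° in the transition state, against about 60° at the start and about 65° at the end. The torsion angle C17-C22-C13-C18 of compound Q measures 173° in the transition structure. On the edge where C17 of compound Q faces C20, the closest contact at the transition state is C19···H20 at 2.19 Å. Where C11 of compound Q passes C18, H12···H21 closes to 1.85 Å in the transition structure. At the saddle point C22-C13 of compound Q comes to 1.49 Å; it is 1.48 Å at the start and 1.47 Å at the end. The angle C22-C13-C20 of compound Q reads 119° at the transition state, against 122° at the start and 121° at the end. A turn about C19-C17 of compound Q comes with the motion. The potential imitates ωB97M-V/def2-TZVPD. The turn passes over a barrier of 14.4 kcal/mol for compound Q. A single way over the top was found in each molecule, and others may exist. The end of compound Q lies at 0.4 kcal/mol against the start, which counts as level. From compound Q to compound P the barrier goes up by 15.0 kcal/mol. Beyond the axis, the cyclobutane acid of compound P and the trifluoromethoxy group of compound Q also set the two drawings apart. These are different molecules, so a gap in barrier need not come from the axis alone.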